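The reaction as drawn, `C[Si](C)(C)[N:2]=[N+:1]=[N-:6].Fc1cccc([C:7]#[CH:4])c1>>C[Si](C)(C)[n:2]1[n:1][n:6][cH:4][c:7]1-c1cccc(F)c1`, places a trimethylsilyl group on N2, the azide nitrogen that carries silicon, while N6 at the other end of the azide chain carries no substituent. N1 stands between them with the formal positive charge, and N6 bears the formal negative charge. On the alkyne, C7 bears a phenyl ring with a fluorine atom in the meta position, and C4 bears hydrogen. Two bonds must form, N2-C7 and N6-C4, and the drawn product closes a five-membered ring of N2, N1, N6, C4 and C7. In that ring the silyl group on N2 and the aryl ring on C7 stand on neighbouring atoms, and C4 keeps its hydrogen.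

The step drawn here, read from left to right, is a 1,3-dipolar cycloaddition of an azide to an alkyne.

At the saddle point of this step, the reacting atoms form a ring of five atoms. The saddle point and the minima on both sides were optimised at B3LYP-D3(BJ)/def2-SVP, and the levels B3LYP/6-31G(d) and M06-2X/6-31G(d) are single points on those geometries. What does each change of level do to the barrier of this step? How high does the barrier then stand at each level, and what energy does each assign to the reaction as a whole? Here the level is B3LYP-D3(BJ)/def2-SVP in the gas phase, energies are told in electronic energy and a barrier is measured from the separated molecules, save where something else is named.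

The shifts come one level at a time. In electronic energy in the gas phase, the change from B3LYP-D3(BJ)/def2-SVP to B3LYP/6-31G(d)//B3LYP-D3(BJ)/def2-SVP raises the barrier, counted from the separated molecules, by 9.3 kcal/mol. For the second of the single-point levels, in electronic energy in the gas phase, the change from B3LYP-D3(BJ)/def2-SVP to M06-2X/6-31G(d)//B3LYP-D3(BJ)/def2-SVP raises the barrier, counted from the separated molecules, by 3.9 kcal/mol.

The barriers themselves can now be set down in the same order, beginning where the geometries were found. This step has a barrier that comes to 14.2 kcal/mol in electronic energy above the separated molecules at B3LYP-D3(BJ)/def2-SVP in the gas phase. Next in the order of levels comes a barrier that comes to 23.5 kcal/mol in electronic energy above the separated molecules at B3LYP/6-31G(d)//B3LYP-D3(BJ)/def2-SVP in the gas phase. The remaining single point assigns the step a barrier that comes to 18.1 kcal/mol in electronic energy above the separated molecules at M06-2X/6-31G(d)//B3LYP-D3(BJ)/def2-SVP in the gas phase.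

The change from azide and alkyne to the closed ring has an energy of its own at each level. Beginning again with the level of the geometries, the step has a reaction energy of -66.0 kcal/mol in electronic energy between the separate, relaxed molecules of the two sides at B3LYP-D3(BJ)/def2-SVP in the gas phase. The next level assigns it a reaction energy of -58.1 kcal/mol in electronic energy between the separate, relaxed molecules of the two sides at B3LYP/6-31G(d)//B3LYP-D3(BJ)/def2-SVP in the gas phase. The remaining single point gives a reaction energy of -71.3 kcal/mol in electronic energy between the separate, relaxed molecules of the two sides at M06-2X/6-31G(d)//B3LYP-D3(BJ)/def2-SVP in the gas phase. Outside that comparison, ωB97M-V/def2-TZVP, which benchmarks usually find more accurate, gives this step a barrier of 20.5 kcal/mol and a reaction energy of -66.2 kcal/mol on the same geometries.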